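`CC(C)C/[CH:3]=[CH:7]/[CH2:8][SiH:9](C)C>>CC(C)C[C@H:3]([CH:7]=[CH2:8])[SiH:9](C)C`

`C[SiH:9](C)[CH2:8]/[CH:7]=[CH:3]/C(F)(F)F>>C[SiH:9](C)[C@H:3](C(F)(F)F)[CH:7]=[CH2:8]`

The two reactions shown share their class: either one, taken from left to right as drawn, is a 1,3-silyl shift of an allylsilane.

The isobutyl member and the trifluoromethyl member share one labelled chain, C3, C7, C8 and Si9, and at Si9 each carries two methyl groups and a hydrogen. On the left-hand side of each stands an allylsilane with an internal double bond and its silicon atom on a methylene carbon; on the right-hand side stands its isomer, with a terminal double bond and the silicon atom on the carbon that carries the changed group. Between the labelled atoms, the right-hand side has a bond that the left-hand side has not: Si9-C3 forms, and Si9-C8 breaks. C8-C7 rises to a double bond, and C7-C3 drops to a single bond. The one group that is changed is the substituent on C3: an isobutyl group in the isobutyl member, a trifluoromethyl group in the trifluoromethyl member. On both sides this group is bonded directly to C3, an atom whose bonds change: on the left-hand side C3 is a carbon of the double bond, and on the right-hand side C3 also bears Si9 and stands next to the vinyl carbon C7.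

Which member has the lower, that is the more negative, reaction energy is said only for differences above 1.0 kcal/mol; one definition serves both members: right-hand side less left-hand side, taken between the reactant and the product, each at its lowest located minimum; the level B3LYP-D3(BJ)/def2-SVP and the gas phase are common to the four reaction energies; neither kind of energy has structures of its own: structures and harmonic frequencies are those of B3LYP-D3(BJ)/def2-SVP; in the free energies the temperature is 298.15 K and each molecule is an ideal gas at 1 atm.

In electronic energy, 3.2 kcal/mol is computed as the reaction energy of the isobutyl member, 0.6 kcal/mol as that of the trifluoromethyl member; the two differ by 2.6 kcal/mol, with the trifluoromethyl member the lower.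

The reaction energies in free energy are 4.1 kcal/mol (the isobutyl member) and 1.4 kcal/mol (the trifluoromethyl member); the difference comes to 2.7 kcal/mol, and the lower value belongs to the trifluoromethyl member.

Run the trifluoromethyl member's reaction forwards and the isobutyl member's backwards, on paper: the energy of that exchange is the trifluoromethyl member's reaction energy less the isobutyl member's.

The step from electronic energy to free energy changes the reaction energy of the isobutyl member by +0.9 kcal/mol and that of the trifluoromethyl member by +0.8 kcal/mol; with its sign, the difference is -2.6 kcal/mol before and -2.7 kcal/mol after the change, 0.1 kcal/mol apart.

For this class the count runs over 241 pairs, which draw on 183 reactions: by size, reaction energies shift by 0.4 kcal/mol in the median and differences change by 0.4 kcal/mol; eight in ten differences change by no more than 0.9 kcal/mol; a lower member is named in electronic energy in 133 pairs; in free energy that member stays lower in 111, gives way in none, and the call is too close in 22; this pair was itself counted.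

Given a further pair from this class, take the difference in free energy to be its value in electronic energy: within 0.9 kcal/mol of that value eight times out of ten; the ranking is kept in 111 of 133 ranked pairs; here the difference is no steadier than a single reaction energy, whose median shift is 0.4 kcal/mol against 0.4 kcal/mol; the 0.9 kcal/mol reflects how the differences scatter, not how accurate the harmonic treatment is.

Held against that rule, this pair's difference changes by 0.1 kcal/mol, within the rule's 0.9 kcal/mol; the trifluoromethyl member stays the lower member, in electronic energy and in free energy.

How often such an estimate holds was counted on some computed cases of the class; for further cases it may hold less often.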